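`Br[C:3]#[N+:5][O-:9].CC(=O)C1=CC(=O)[CH:4]=[CH:7]C1=O`

Bromine sits directly on C3 of `Br[C:3]#[N+:5][O-:9]`, bromonitrile oxide, and C3 has only one other neighbour, N5. As drawn, N5 carries the formal plus charge and O9, at the end of the chain, the formal minus charge. The other molecule is `CC(=O)C1=CC(=O)[CH:4]=[CH:7]C1=O`, a quinone bearing an acetyl group. Its reacting double bond joins C4 and C7, and each of these two carbons carries one hydrogen. Each also has a ketone carbonyl as its other ring neighbour. The ring has six atoms and holds a second carbon-carbon double bond, with the acetyl group on one of its carbons. Walking round the ring from C7, you meet a ketone carbonyl, then the carbon bearing the acetyl group, then a ring carbon with one hydrogen, then the second ketone carbonyl, and then C4.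

In the reaction, the bromine-bearing carbon attaches to one alkene carbon as C3-C4 forms, and the oxygen attaches to the other as O9-C7 forms. C3-N5 drops from the triple bond as drawn to a double bond, and C4-C7 drops to a single bond. N5 and O9 stay joined, and both formal charges are gone from the drawing.

The product is `CC(=O)C1=CC(=O)[C@@H:4]2[C:3](Br)=[N:5][O:9][C@@H:7]2C1=O`. It has a five-membered isoxazoline ring fused to the original six-membered ring. The new ring runs from C3 to N5, O9, C7 and C4, and back to C3. Bromine stays on C3, which is now a ring carbon double-bonded to N5. C4 and C7 each keep their hydrogen and are now the two fusion carbons, still flanked by the two ketone carbonyls. The acetyl group stays where it was, on the remaining ring double bond.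

54 reactions that we have computed ourselves make up a card of this reaction's class: each, as drawn, a 1,3-dipolar cycloaddition of a nitrile oxide to an alkene, each with a path that joins its two ends; all of them pair a nitrile oxide with a doubly activated cyclic alkene. The level is ωB97M-V/def2-TZVP//B3LYP-D3(BJ)/def2-SVP in the gas phase, the energies are electronic, and a barrier counts from the separated molecules. From 5.1 kcal/mol to 12.6 kcal/mol run the middle eight tenths of the card's barriers; the median of all is 7.4 kcal/mol. With each member left out in turn, the median of the others misses its barrier by 2.3 kcal/mol on the mean and comes within two kcal/mol for 56% of them. This reaction's own estimate, made without it, is 7.5 kcal/mol. The barrier from the calculation itself is 6.2 kcal/mol. That lies inside the span of the card's middle eight tenths. At 1.3 kcal/mol too high, the estimate's miss is smaller than the card's mean error of 2.3 kcal/mol. At the saddle point, for C3-C4 the card's middle eight tenths run from 2.11 Å to 2.24 Å, the card's estimate is 2.16 Å, the calculated length 2.21 Å; for O9-C7 the card's middle eight tenths run from 2.20 Å to 2.38 Å, the card's estimate is 2.29 Å, the calculated length 2.31 Å. Judged by how far the bond changes have come, the transition state is early.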